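`COC/[CH:9]=[CH:8]/[CH:2]=[CH2:3].CO/[CH:7]=[CH:4]/C#N`

We begin with the ring of six reacting atoms: C9, C8, C2 and C3 of the diene `COC/[CH:9]=[CH:8]/[CH:2]=[CH2:3]`, C7 and C4 of the dienophile `CO/[CH:7]=[CH:4]/C#N`. C9 carries the methoxymethyl group, C7 the methoxy group and C4 the cyano group. The ring closes through two new bonds, and there are two ways to pair the ends. In the meta pairing C3 joins C4 and C9 joins C7, as drawn here for the exo meta path: `COC/[CH:9]=[CH:8]/[CH:2]=[CH2:3].CO/[CH:7]=[CH:4]/C#N>>COC[C@H:9]1[CH:8]=[CH:2][CH2:3][C@H:4](C#N)[C@H:7]1OC`. In the ortho pairing C3 joins C7 and C9 joins C4, as drawn here for the exo ortho path: `COC/[CH:9]=[CH:8]/[CH:2]=[CH2:3].CO/[CH:7]=[CH:4]/C#N>>COC[C@H:9]1[CH:8]=[CH:2][CH2:3][C@@H:7](OC)[C@@H:4]1C#N`. Each pairing comes as an exo path and as an endo path, which gives us four paths from the same two molecules. In both pairings C2-C8 rises to a double bond, while C3-C2, C8-C9 and C4-C7 each drop to a single bond.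

One definition for the board: by bond order is meant the Wiberg bond order in the IAO basis, at B3LYP-D3(BJ)/def2-SVP. Now the questions. At each transition state, how long are the two new bonds, and how far has each come? How high is each barrier? And what do we find when we set the paths side by side?

Let us take the exo meta path. Here C3-C4 at the transition state of the exo meta path, 2.27 Å, is longer than C9-C7, 2.12 Å. How far have these two bonds come? C3-C4 stands at 37% of its change in bond order at the transition state of the exo meta path, and C9-C7 stands at 43% of its change in bond order.

Now we turn to the exo ortho path, with the other pairing. Here C9-C4 at the transition state of the exo ortho path, 2.29 Å, is longer than C3-C7, 2.11 Å. As for progress, C3-C7 stands at 43% of its change in bond order at the transition state of the exo ortho path, and C9-C4 stands at 35% of its change in bond order.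

The endo ortho path keeps that pairing. Here C3-C7 at the transition state of the endo ortho path, 2.15 Å, is shorter than C9-C4, 2.26 Å. As for progress, C3-C7 stands at 42% of its change in bond order at the transition state of the endo ortho path, and C9-C4 stands at 36% of its change in bond order.

The endo meta path brings us back to the meta pairing. Here C9-C7 at the transition state of the endo meta path, 2.18 Å, is shorter than C3-C4, 2.24 Å. As for progress, C3-C4 stands at 38% of its change in bond order at the transition state of the endo meta path, and C9-C7 stands at 40% of its change in bond order.

We can turn to the energies, with one convention on the board: unless something else is named, barriers are counted from the separated molecules and given in electronic energy, in the gas phase, at ωB97M-V/def2-TZVP//B3LYP-D3(BJ)/def2-SVP. For the four paths in turn, we meet a barrier on the exo meta path of 24.7 kcal/mol in electronic energy above the separated molecules at ωB97M-V/def2-TZVP//B3LYP-D3(BJ)/def2-SVP in the gas phase. Next stands a barrier on the exo ortho path of 23.0 kcal/mol in electronic energy above the separated molecules at ωB97M-V/def2-TZVP//B3LYP-D3(BJ)/def2-SVP in the gas phase. Then comes a barrier on the endo ortho path of 23.7 kcal/mol in electronic energy above the separated molecules at ωB97M-V/def2-TZVP//B3LYP-D3(BJ)/def2-SVP in the gas phase. Beside these the calculation places a barrier on the endo meta path of 25.6 kcal/mol in electronic energy above the separated molecules at ωB97M-V/def2-TZVP//B3LYP-D3(BJ)/def2-SVP in the gas phase.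

What do we see when we put the two ortho paths next to each other? The barrier in electronic energy above the separated molecules at ωB97M-V/def2-TZVP//B3LYP-D3(BJ)/def2-SVP in the gas phase of the endo ortho path and that of the exo ortho path lie 0.7 kcal/mol apart, which counts as about the same. The exo ortho path and the endo ortho path lie too close to name a winner.

And what of each ortho path beside a meta path? Within the exo pair, the barrier in electronic energy above the separated molecules at ωB97M-V/def2-TZVP//B3LYP-D3(BJ)/def2-SVP in the gas phase on the exo ortho path, 23.0 kcal/mol, is lower than that on the exo meta path, 24.7 kcal/mol. Within the endo pair, the barrier in electronic energy above the separated molecules at ωB97M-V/def2-TZVP//B3LYP-D3(BJ)/def2-SVP in the gas phase on the endo ortho path, 23.7 kcal/mol, is lower than that on the endo meta path, 25.6 kcal/mol. Across the pairs, the barrier in electronic energy above the separated molecules at ωB97M-V/def2-TZVP//B3LYP-D3(BJ)/def2-SVP in the gas phase on the exo meta path, 24.7 kcal/mol, and that on the endo ortho path, 23.7 kcal/mol, are about the same. Over all four paths we have a range of 2.6 kcal/mol between the lowest and the highest value of the barrier in electronic energy above the separated molecules at ωB97M-V/def2-TZVP//B3LYP-D3(BJ)/def2-SVP in the gas phase in the series.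

Where on the way from the two molecules to the ring does each transition state stand? The transition state of the exo meta path is central, and the transition state of the exo ortho path is early. For the endo pair, the transition state of the endo ortho path is early, and the transition state of the endo meta path is early.

Now the reaction energies of the four products. In rising order of the reaction energy in electronic energy between the separate, relaxed molecules of the two sides at ωB97M-V/def2-TZVP//B3LYP-D3(BJ)/def2-SVP in the gas phase: the endo ortho path, -42.5 kcal/mol, and the endo meta path, -42.2 kcal/mol, and the exo ortho path, -42.0 kcal/mol, about the same; the exo meta path, -40.9 kcal/mol.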